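`C[C@@H:3]1[CH:4]=[C:6](C(F)(F)F)[CH2:2][S:8]1(=O)=O>>C/[CH:3]=[CH:4]/[C:6](C(F)(F)F)=[CH2:2].O=[S:8]=O`

`CC(=O)[C:6]1=[CH:4][C@H:3](C)[S:8](=O)(=O)[CH2:2]1>>CC(=O)[C:6](/[CH:4]=[CH:3]/C)=[CH2:2].O=[S:8]=O`

The two reactions shown share their class: either one, taken from left to right as drawn, is a cheletropic loss of sulfur dioxide from a 3-sulfolene to a diene.

Same in both: the left-hand side is one molecule, a five-membered ring with a sulfur atom in it that carries two oxygens. Ring order: S8, C2, C6, C4, C3, then back to S8. C2 is a methylene carbon, C3 bears a methyl group, and C4 and C6 share the ring's double bond. The right-hand side is two molecules: sulfur dioxide, built on S8, and an open-chain diene with the carbon sequence C3, C4, C6, C2, ending in a methylene end at C2.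

Gone in both reactions: C3-S8 and C2-S8, the two links between sulfur and the ring carbons. New on the right-hand side are two double bonds: C3-C4 rises to a double bond and C6-C2 rises to a double bond, while C4-C6 drops to a single bond.

The one changed group sits on C6: a trifluoromethyl group in the trifluoromethyl member, an acetyl group, bound through its carbonyl carbon, in the acetyl member. It stands on that atom on both sides, so directly on a carbon whose bonds to C4 and C2 change. C6 has no bond to S8 itself; it stands next to C2, and C4 lies between it and C3.

The level B3LYP-D3(BJ)/def2-SVP and electronic energy are common to the four reaction energies; either member's reaction energy is a difference between the separate, relaxed molecules of the two sides: right-hand side less left-hand side; reactants and products keep their gas-phase structures, and the solvent model is applied to these in a single-point calculation; reaction energies are ranked with their signs, the more negative being the lower, and not ranked at 1.0 kcal/mol or less apart.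

The trifluoromethyl member has a reaction energy of 7.5 kcal/mol in the gas phase, the acetyl member one of 10.8 kcal/mol: the trifluoromethyl member is lower in reaction energy by 3.3 kcal/mol.

The reaction energies in a conductor-like polarizable continuum model of toluene are 9.2 kcal/mol (the trifluoromethyl member) and 13.0 kcal/mol (the acetyl member); the two differ by 3.8 kcal/mol, with the trifluoromethyl member the lower.

Run the acetyl member's reaction forwards and the trifluoromethyl member's backwards, on paper: the energy of that exchange is the acetyl member's reaction energy less the trifluoromethyl member's.

The shifts from the gas phase to the conductor-like model of toluene are +1.7 kcal/mol (the trifluoromethyl member) and +2.2 kcal/mol (the acetyl member); the difference reads +3.3 kcal/mol in the gas phase and +3.8 kcal/mol in the conductor-like model of toluene and so changes by 0.5 kcal/mol.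

For 365 pairs from 285 reactions of the class, this change of medium shifts a reaction energy by 1.7 kcal/mol and the difference within a pair by 0.2 kcal/mol, median sizes; in eight pairs out of ten the difference changes by at most 0.5 kcal/mol; ranking is possible in the gas phase for 269 pairs: in the conductor-like model of toluene the ranking comes out the same in 262, opposite in none, too close to call in 7; this pair was itself counted.

In the case of one more pair from this class, the difference in the conductor-like model of toluene can be put equal to the one in the gas phase, a rule that is off by 0.5 kcal/mol or less eight times out of ten; of the 269 ranked pairs the ranking survives in 262; the 0.2 kcal/mol of a difference compares with 1.7 kcal/mol for a reaction energy on its own: at least double; what is measured is the change of medium, not the error of the continuum model.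

This pair's own difference changes by 0.5 kcal/mol between the two settings, within the rule's 0.5 kcal/mol; in the gas phase as in the conductor-like model of toluene, the lower reaction energy belongs to the trifluoromethyl member.

How often such an estimate holds was counted on some computed cases of the class; for further cases it may hold less often.

B3LYP-D3(BJ)/def2-SVP puts the gas-phase reaction energies too low: on the same geometries ωB97M-V/def2-TZVP gives +16.4 kcal/mol for the trifluoromethyl member and +20.2 kcal/mol for the acetyl member.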